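Start with what sits on the reacting atoms. The first partner, `C[N-:3][N+:4]#[C:9]c1ccc(F)cc1`, is a chain of three atoms, N3, N4 and C9. N3 carries the formal negative charge and a methyl group, N4 carries the formal positive charge, and C9 is drawn with a triple bond to N4 and holds the para-fluorophenyl ring. The second partner, `Cl[C:6]#[CH:1]`, is an alkyne with two different ends: C6 bears the chlorine, C1 bears only a hydrogen. The product, `C[n:3]1[n:4][c:9](-c2ccc(F)cc2)[c:6](Cl)[cH:1]1`, is a five-membered ring with two neighbouring nitrogens, the methyl group on one of them, and the chlorine on the carbon next to the one that holds the aryl group.

From those drawings the bookkeeping is simple. C9-C6 forms, so the aryl-bearing carbon ends up joined to the chlorine-bearing carbon. N3-C1 forms, so the methylated nitrogen ends up joined to the unsubstituted alkyne carbon. The triple bonds C9-N4 and C6-C1 both end up as ring bonds in the product.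

That leaves the questions a drawing cannot settle. How high is the climb? Where on the way from partners to ring does the top lie? Does one of the two new bonds close while the other is still open, or do they keep pace? Is there any stop on the way?

Two conventions are needed for what comes next. On the energies, what follows is electronic energy at B3LYP-D3(BJ)/def2-SVP in the gas phase wherever nothing else is named, with each barrier counted from the complex of the two partners. On the bonds, the bond orders are of Wiberg's kind, in the IAO basis.

Walk the path from the reactant end and look at the two gaps that have to close, carbon to carbon and nitrogen to carbon. In the calculation, at 1% of the stretch of the path in which the bonds change the electronic energy at B3LYP-D3(BJ)/def2-SVP in the gas phase is 8.2 kcal/mol above the complex of the two partners, with C9-C6 at 2.65 Å (bond order 0.07), N3-C1 at 2.59 Å (0.08).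

The next thing to look for is the top of the hill. According to the computed path, the transition state lies at 19% of the stretch of the path in which the bonds change. Looking at the two gaps there, at 19% of the stretch of the path in which the bonds change the electronic energy at B3LYP-D3(BJ)/def2-SVP in the gas phase is 10.5 kcal/mol above the complex of the two partners, with C9-C6 at 2.41 Å (bond order 0.19), N3-C1 at 2.41 Å (0.19). As for which of the two new bonds has come further, C9-C6 and N3-C1 are about equally far along at the transition state. In terms of position, judged by how far the bond changes have come, the transition state is early.

The height of that top is what a chemist planning the reaction asks about. The path's own level gives a 10.5 kcal/mol barrier in electronic energy above the complex of the two partners at B3LYP-D3(BJ)/def2-SVP in the gas phase. A second energy on the same geometry gives a 12.3 kcal/mol barrier in electronic energy above the complex of the two partners at ωB97M-V/def2-TZVP//B3LYP-D3(BJ)/def2-SVP in the gas phase.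

Past the top, the thing to watch is how the two contacts turn into real bonds, and whether the molecule pauses anywhere. On the pause, the path runs in one stage. For the carbon-carbon contact, C9-C6 reaches half of its change at 48% of the stretch of the path in which the bonds change. For the nitrogen-carbon contact, N3-C1 reaches half of its change at 52% of that stretch.

A look at the middle of the stretch shows both contacts and the energy side by side: at 50% of the stretch of the path in which the bonds change the electronic energy at B3LYP-D3(BJ)/def2-SVP in the gas phase is 8.6 kcal/mol below the complex of the two partners, with C9-C6 at 1.97 Å (bond order 0.67), N3-C1 at 2.07 Å (0.60).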